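Question: how high is the barrier of this step, and what is its reaction energy, at each level of theory applied to one set of optimised structures?

In `Fc1ccc(/[CH:5]=[CH:7]/[CH:1]=[CH2:4])cc1.FC(F)[CH:6]=[O:2]>>Fc1ccc([C@@H:5]2[CH:7]=[CH:1][CH2:4][C@@H:6](C(F)F)[O:2]2)cc1`, C5 carries the fluorophenyl ring and is one end of the diene, C4 is its other end, a methylene group, and C6, the aldehyde carbon, bears the difluoromethyl group beside its double bond to O2. Two bonds form, C4-C6 and C5-O2, and a six-membered ring with one oxygen closes in the product. C1-C7 rises to a double bond, and each of C4-C1, C7-C5 and C6-O2 drops to a single bond. In the product C5 holds the fluorophenyl ring and O2, C6 holds the difluoromethyl group and O2, and C4 is a methylene group between C1 and C6.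

The step drawn here, read from left to right, is a hetero-Diels-Alder reaction of a diene with a heterodienophile.

The saddle point of this step is exo, with difluoromethyl as the reference group, and its reacting atoms form a ring of six atoms. That saddle point and the minima on both sides were optimised at B3LYP-D3(BJ)/def2-SVP, and the other two levels here are single points on those structures. How high is the barrier at the geometry's own level, and how far from that value do the single points stand? What reaction energy belongs to each level?

Here the level is B3LYP-D3(BJ)/def2-SVP in the gas phase, energies are told in electronic energy and a barrier is measured from the separated molecules, save where something else is named. For the step as drawn, the calculation gives a barrier of 10.8 kcal/mol at B3LYP-D3(BJ)/def2-SVP in the gas phase, in electronic energy, above the separated molecules. The reaction as a whole comes out with a -30.1 kcal/mol reaction energy at B3LYP-D3(BJ)/def2-SVP in the gas phase, in electronic energy, between the separate, relaxed molecules of the two sides.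

What do single points at B3LYP-D3(BJ)/def2-TZVP make of the same structures? They yield a barrier of 15.5 kcal/mol at B3LYP-D3(BJ)/def2-TZVP//B3LYP-D3(BJ)/def2-SVP in the gas phase, in electronic energy, above the separated molecules. Set against B3LYP-D3(BJ)/def2-SVP, B3LYP-D3(BJ)/def2-TZVP//B3LYP-D3(BJ)/def2-SVP raises the barrier, counted from the separated molecules, by 4.7 kcal/mol; both barriers are in electronic energy in the gas phase. For the reaction, these single points arrive at a -21.3 kcal/mol reaction energy at B3LYP-D3(BJ)/def2-TZVP//B3LYP-D3(BJ)/def2-SVP in the gas phase, in electronic energy, between the separate, relaxed molecules of the two sides.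

And what comes from B3LYP/6-31G(d)? Its single points yield a barrier of 17.7 kcal/mol at B3LYP/6-31G(d)//B3LYP-D3(BJ)/def2-SVP in the gas phase, in electronic energy, above the separated molecules. Set against B3LYP-D3(BJ)/def2-SVP, B3LYP/6-31G(d)//B3LYP-D3(BJ)/def2-SVP raises the barrier, counted from the separated molecules, by 6.9 kcal/mol; both barriers are in electronic energy in the gas phase. The reaction then stands at a -21.9 kcal/mol reaction energy at B3LYP/6-31G(d)//B3LYP-D3(BJ)/def2-SVP in the gas phase, in electronic energy, between the separate, relaxed molecules of the two sides. Outside that comparison, ωB97M-V/def2-TZVP, which benchmarks usually find more accurate, gives this step a barrier of 16.8 kcal/mol and a reaction energy of -31.7 kcal/mol on the same geometries.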